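Which bonds have to be made and broken, named by their atom labels, when the two molecules of `C[C:2]#[N+:4][S-:5].CCN(C)[C:6]#[N:8]>>CCN(C)[c:6]1[s:5][n:4][c:2](C)[n:8]1` combine into the product on the right? As drawn, from left to right, this step is a 1,3-dipolar cycloaddition of a nitrile sulfide to a nitrile. C2-N8 and S5-C6 are the two new bonds, and no bond breaks: each pair of atoms joined on the left is still joined on the right. The nitrile sulfide is a chain of three heavy atoms with a methyl group on C2. C2 is triple-bonded to N4, which bears a formal positive charge, and N4 is singly bonded to S5, which bears a formal negative charge. The nitrile partner has a triple bond between C6 and the terminal nitrogen N8, and C6 carries an amino nitrogen with one methyl and one ethyl group. The product is a single neutral molecule with a five-membered ring, running S5, N4, C2, N8, C6 and back to S5. With localised double bonds drawn in that ring, C2-N4 and N8-C6 are the two double bonds. The methyl group on C2 and the amino nitrogen on C6 are substituents of the ring, on the two carbons that flank N8.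
The two levels differ in how the energy is computed, not in the structures: the geometries are those of B3LYP-D3(BJ)/def2-SVP; the energies are electronic, in the gas phase; reaction energies are differences between the separate, relaxed molecules of the two sides. For this step the calculation gives a reaction energy of -53.9 kcal/mol at B3LYP/def2-SVP and of -61.0 kcal/mol at B3LYP-D3(BJ)/def2-SVP: a shift of -7.1 kcal/mol. In this class, with 61 steps counted, shifts run from -7.8 kcal/mol to -5.9 kcal/mol in eight cases of ten, with a median of -7.0 kcal/mol; this step is among those counted and lies inside that span. Given a further step of the class, the reaction energy at B3LYP-D3(BJ)/def2-SVP is estimated as the one at B3LYP/def2-SVP less 7.0 kcal/mol, usually to within 1.1 kcal/mol, that span's farthest reach from its median; it is the shift's spread that the margin measures: how near either level comes to the true value is another matter. On this step: -53.9 kcal/mol less 7.0 kcal/mol gives -60.9 kcal/mol, where B3LYP-D3(BJ)/def2-SVP gives -61.0 kcal/mol, 0.1 kcal/mol away, inside the margin.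

How often such an estimate holds was counted on some computed cases of the class; for further cases it may hold less often.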